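`C1[C@@H]2O[C@@H]3[C@H:2]([O:6]1)[C@H:8]23`

I start with the bonds. C2-H2 breaks. C8-H2 forms. C2-C8 breaks. O6-C2 is drawn single in the reactant and double in the product, so O6-C2 rises to a double bond. Four changes, one step.

Now the structures. The reactant is `C1[C@@H]2O[C@@H]3[C@H:2]([O:6]1)[C@H:8]23`. C2 carries H2, it is bonded to O6, and it is bonded to C8. C2 and C8 are two corners of a three-membered carbon ring. The product is `C1[C@@H]2O[C@H]([C-:2]=[O+:6]1)[CH2:8]2`. That small carbon ring is gone. The former H2 now stands on C8. C2 has no hydrogen left and is drawn with a negative formal charge. O6 next to it is drawn with a positive formal charge. I note where H2 goes: from C2 to its direct neighbour C8. At the saddle point the reacting atoms H2, C2 and C8 form a ring of three atoms.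

The saddle point and the minima on both sides come from one optimisation, at B3LYP-D3(BJ)/def2-SVP in the gas phase. Every other level is a single point on those geometries. I fix the convention now: what follows is electronic energy at B3LYP-D3(BJ)/def2-SVP in the gas phase wherever nothing else is named, with each barrier counted from the minimum at the reactant end of the path.

How high is the climb at the geometry's own level? The calculation gives a 61.1 kcal/mol barrier in electronic energy above the minimum at the reactant end of the path at B3LYP-D3(BJ)/def2-SVP in the gas phase. And where does the product end lie? For that the calculation gives a reaction energy in electronic energy between the minima at the two ends of the path at B3LYP-D3(BJ)/def2-SVP in the gas phase that comes to 29.1 kcal/mol.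

What happens to these two numbers when the level changes and the geometries stay? I go by the names. I begin with the level that keeps the same basis set. Here the calculation gives a 61.4 kcal/mol barrier in electronic energy above the minimum at the reactant end of the path at B3LYP/def2-SVP//B3LYP-D3(BJ)/def2-SVP in the gas phase. As for the shift, set against B3LYP-D3(BJ)/def2-SVP, B3LYP/def2-SVP//B3LYP-D3(BJ)/def2-SVP moves the barrier, counted from the minimum at the reactant end of the path, by 0.3 kcal/mol, which counts as about the same, both in electronic energy in the gas phase. For the two ends of the path the calculation gives a reaction energy in electronic energy between the minima at the two ends of the path at B3LYP/def2-SVP//B3LYP-D3(BJ)/def2-SVP in the gas phase that comes to 29.8 kcal/mol.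

Then the third level. The calculation gives a 60.4 kcal/mol barrier in electronic energy above the minimum at the reactant end of the path at ωB97M-V/def2-TZVP//B3LYP-D3(BJ)/def2-SVP in the gas phase. For the two ends of the path it gives a reaction energy in electronic energy between the minima at the two ends of the path at ωB97M-V/def2-TZVP//B3LYP-D3(BJ)/def2-SVP in the gas phase that comes to 28.4 kcal/mol. One question is left: how much has the barrier moved? Here set against B3LYP-D3(BJ)/def2-SVP, ωB97M-V/def2-TZVP//B3LYP-D3(BJ)/def2-SVP moves the barrier, counted from the minimum at the reactant end of the path, by 0.7 kcal/mol, which counts as about the same, both in electronic energy in the gas phase.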